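Question: how high is the barrier of this step, and how does the figure depend on what is counted?

In `CC(C)(C)[C@H]1C[C@@H:8]2[CH:1]=[N:3][C@@:6]1(C)[N:5]=[N:7]2>>CC(C)(C)[C@H]1C[CH:8]=[CH:1][N:3]=[C:6]1C.[N:7]#[N:5]`, C6 carries a methyl group and the ring carbon beside it carries the tert-butyl group, while C8 carries one hydrogen. An azo bridge of N5 and N7 spans C6 and C8, and the imine of C1 and N3 spans the same two carbons. C6-N5 and N7-C8 break, C8-C1 and C6-N3 each rise to a double bond, and C1-N3 drops to a single bond.

The step drawn here, read from left to right, is a retro-Diels-Alder loss of dinitrogen from the bicyclic adduct of an azine and an alkene.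

The forecaster reasoned that the imine between the two carbons losing nitrogen would make the electron reorganization cyclic and concerted. It reasoned that this would put the barrier beneath that of a saturated bicyclic azo compound. The forecaster judged that the substituents would matter little for the barrier. The forecaster expected energy to be released because the products would gain the strong triple bond of dinitrogen and a conjugated pair of double bonds.

What follows is electronic energy at ωB97M-V/def2-TZVP on geometries from B3LYP-D3(BJ)/def2-SVP in the gas phase wherever nothing else is named, with each barrier counted from the reactant at its lowest located minimum. For this saddle point the calculation gives an 11.2 kcal/mol barrier in electronic energy above the reactant at its lowest located minimum at ωB97M-V/def2-TZVP//B3LYP-D3(BJ)/def2-SVP in the gas phase. The blind forecast of 22.0 kcal/mol for the barrier in electronic energy above the reactant at its lowest located minimum at ωB97M-V/def2-TZVP//B3LYP-D3(BJ)/def2-SVP in the gas phase came out 10.8 kcal/mol too high.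

Zero-point energy is the vibrational energy that a molecule keeps even at absolute zero. With that term the climb stands as a 9.4 kcal/mol barrier in electronic energy with zero-point energy above the reactant at its lowest located minimum at ωB97M-V/def2-TZVP//B3LYP-D3(BJ)/def2-SVP in the gas phase. Enthalpy brings a 9.7 kcal/mol barrier in enthalpy above the reactant at its lowest located minimum at ωB97M-V/def2-TZVP//B3LYP-D3(BJ)/def2-SVP in the gas phase. Free energy comes as a 9.2 kcal/mol barrier in free energy (harmonic, 1 atm) above the reactant at its lowest located minimum at ωB97M-V/def2-TZVP//B3LYP-D3(BJ)/def2-SVP in the gas phase. The treatment of low modes gives a 9.2 kcal/mol barrier in free energy (low modes after Grimme, 1 atm) above the reactant at its lowest located minimum at ωB97M-V/def2-TZVP//B3LYP-D3(BJ)/def2-SVP in the gas phase. The change of standard state gives a 9.2 kcal/mol barrier in free energy (low modes after Grimme, 1 M) above the reactant at its lowest located minimum at ωB97M-V/def2-TZVP//B3LYP-D3(BJ)/def2-SVP in the gas phase.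

Now the same geometries at other levels: with the saddle point and the minima on both sides kept as optimised at B3LYP-D3(BJ)/def2-SVP, the barrier in electronic energy above the reactant at its lowest located minimum in the gas phase comes to 7.8 kcal/mol at B3LYP-D3(BJ)/def2-SVP, 6.4 kcal/mol at B3LYP-D3(BJ)/def2-TZVP, 10.3 kcal/mol at PBE0-D3(BJ)/def2-TZVP, 11.4 kcal/mol at ωB97X-D/def2-TZVP and 11.2 kcal/mol at ωB97M-V/def2-TZVP. Against the level of the geometries, in electronic energy in the gas phase, the change from B3LYP-D3(BJ)/def2-SVP to B3LYP-D3(BJ)/def2-TZVP//B3LYP-D3(BJ)/def2-SVP lowers the barrier, counted from the reactant at its lowest located minimum, by 1.4 kcal/mol. On the same footing, in electronic energy in the gas phase, the change from B3LYP-D3(BJ)/def2-SVP to PBE0-D3(BJ)/def2-TZVP//B3LYP-D3(BJ)/def2-SVP raises the barrier, counted from the reactant at its lowest located minimum, by 2.5 kcal/mol. The remaining comparison is that in electronic energy in the gas phase, the change from B3LYP-D3(BJ)/def2-SVP to ωB97X-D/def2-TZVP//B3LYP-D3(BJ)/def2-SVP raises the barrier, counted from the reactant at its lowest located minimum, by 3.6 kcal/mol.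

Solvent models come last. For the first of them, going from the gas phase to a conductor-like polarizable continuum model of acetonitrile at B3LYP-D3(BJ)/def2-SVP, in electronic energy, raises the barrier, counted from the reactant at its lowest located minimum, by 1.8 kcal/mol. With the second model of that solvent, going from the gas phase to the SMD (solvation model based on density) continuum model of acetonitrile at B3LYP-D3(BJ)/def2-SVP, in electronic energy, raises the barrier, counted from the reactant at its lowest located minimum, by 2.2 kcal/mol. In the remaining medium, going from the gas phase to a conductor-like polarizable continuum model of toluene at B3LYP-D3(BJ)/def2-SVP, in electronic energy, moves the barrier, counted from the reactant at its lowest located minimum, by 1.0 kcal/mol, which counts as about the same.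

The step shows a reaction energy in electronic energy between the minima at the two ends of the path at B3LYP-D3(BJ)/def2-SVP in the gas phase that comes to -32.2 kcal/mol. The calculation also shows a reaction energy in electronic energy between the minima at the two ends of the path at ωB97M-V/def2-TZVP//B3LYP-D3(BJ)/def2-SVP in the gas phase that comes to -33.9 kcal/mol. Last stands a reaction energy in electronic energy between the separate, relaxed molecules of the two sides at ωB97M-V/def2-TZVP//B3LYP-D3(BJ)/def2-SVP in the gas phase that comes to -35.5 kcal/mol. The blind forecast of -50.0 kcal/mol for the reaction energy in electronic energy between the separate, relaxed molecules of the two sides at ωB97M-V/def2-TZVP//B3LYP-D3(BJ)/def2-SVP in the gas phase came out 14.5 kcal/mol too low.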